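When `COc1ccco1` meets `N#C/C=C\C#N`, which saddle point lies lower, the exo or the endo one?

One molecule is the diene, `CO[c:3]1o[cH:2][cH:9][cH:1]1`. Its five-membered ring holds one oxygen, and the two carbons beside that oxygen, C3 and C2, are the ends of the diene. C3 carries the methoxy group, C2 a hydrogen. The other molecule is the dienophile, `N#C/[CH:5]=[CH:4]\C#N`, whose double bond C5-C4 has one cyano group on each carbon.

Two bonds form, C3-C5 and C2-C4. C1-C9 rises to a double bond, and C3-C1, C9-C2 and C5-C4 each drop to a single bond. This list of bonds stands for both paths alike.

What separates the paths is their name. The exo path ends in `CO[C@@:3]12[CH:1]=[CH:9][C@@H:2](O1)[C@@H:4](C#N)[C@H:5]2C#N`, the endo path in `CO[C@@:3]12[CH:1]=[CH:9][C@@H:2](O1)[C@H:4](C#N)[C@@H:5]2C#N`. The two drawings carry the same stereo marks at C3 and C2 and different marks at C4 and C5. On each path the reacting atoms form a ring of six atoms at the transition state.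

Three matters stay open. The two ends of the diene carry different groups: do the two new bonds keep pace on each path? How high does each saddle point stand? And do the two transition states differ in anything beyond their name?

Start with the exo path and its bond orders. The bond orders are of Wiberg's kind, in the IAO basis, at B3LYP-D3(BJ)/def2-SVP. C3-C5 stands at 26% of its change in bond order at the exo transition state, while C2-C4 stands at 64% of its change in bond order. Counting both new bonds, on average the two forming bonds stand at 45% of their change in bond order. The calculation also assigns this structure a synchronicity of 0.59 at the exo transition state.

The endo path starts from the same two molecules and forms the same two bonds. C3-C5 stands at 34% of its change in bond order at the endo transition state, while C2-C4 stands at 58% of its change in bond order. Counting both new bonds, on average the two forming bonds stand at 46% of their change in bond order. This structure comes with a synchronicity of 0.73 at the endo transition state.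

Now the heights of the two saddle points. What follows is electronic energy at ωB97M-V/def2-TZVP on geometries from B3LYP-D3(BJ)/def2-SVP in the gas phase wherever nothing else is named, with each barrier counted from the separated molecules. Between the two saddle points, from the exo path to the endo path the barrier in electronic energy above the separated molecules at ωB97M-V/def2-TZVP//B3LYP-D3(BJ)/def2-SVP in the gas phase goes down by 1.4 kcal/mol, from 12.6 kcal/mol to 11.2 kcal/mol. On these two barriers, the endo path is favoured over the exo path, of the paths computed.

What sets the two transition states apart? Take the order of the bonds to begin with: does it change from one path to the other? At the exo transition state, C3-C5 is less advanced than C2-C4, and at the endo transition state, C3-C5 is less advanced than C2-C4.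

How far does each bond shift between the two structures? For the bond at C3, the share of its change in bond order that C3-C5 has made at the endo transition state, 34%, is larger than that at the exo transition state, 26%. For the bond at C2, the share of its change in bond order that C2-C4 has made at the endo transition state, 58%, is smaller than that at the exo transition state, 64%. Does the mean of the two shift as well? The mean share of their change in bond order that the two forming bonds have made at the exo transition state, 45%, and that at the endo transition state, 46%, are about the same.

How evenly do the two bonds share the change? The synchronicity at the endo transition state, 0.73, is larger than that at the exo transition state, 0.59. And where do the saddle points stand along their paths? The transition state is central in both paths.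

The two products are different molecules, and they have their own energies. How do the two paths compare from start to finish? The reaction energy in electronic energy between the separate, relaxed molecules of the two sides at ωB97M-V/def2-TZVP//B3LYP-D3(BJ)/def2-SVP in the gas phase on the endo path, -18.9 kcal/mol, is lower than that on the exo path, -15.6 kcal/mol.

And how do the two barriers stand at the level used for the geometries? The barrier in electronic energy above the separated molecules at B3LYP-D3(BJ)/def2-SVP in the gas phase on the exo path, 9.5 kcal/mol, and that on the endo path, 9.0 kcal/mol, are about the same.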